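The 3-cyanophenyl member: `N#Cc1cccc(/[C:8]([CH:1]=[CH2:11])=[CH:3]/[CH:9]=[CH:2]\[CH3:6])c1>>N#Cc1cccc([C:8](=[CH:1]/[CH3:11])/[CH:3]=[CH:9]\[CH:2]=[CH2:6])c1`

The tert-butoxy member: `CC(C)(C)O/[C:8]([CH:1]=[CH2:11])=[CH:3]/[CH:9]=[CH:2]\[CH3:6]>>CC(C)(C)O[C:8](=[CH:1]/[CH3:11])/[CH:3]=[CH:9]\[CH:2]=[CH2:6]`

Read from left to right, both reactions drawn here are of one class: each is a [1,7]-sigmatropic hydrogen shift.

The single change between the two structures is the group on C8. In the 3-cyanophenyl member, C8 carries a benzene ring with a cyano group meta to the point of attachment. In the tert-butoxy member, C8 carries an oxygen that bears a tert-butyl group. The rest is the same, atom for atom.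

Each reactant is an open chain of seven carbons, read in the order C11, C1, C8, C3, C9, C2, C6. Its three double bonds are C1-C11, C3-C8 and C2-C9, and C6 is the methyl end, holding H6. In both members H6-C11 forms and H6-C6 breaks, which carries H6 from one end of the chain to the other. Along the chain, C1-C11, C3-C8 and C2-C9 each drop to a single bond, while C6-C2, C9-C3 and C8-C1 each rise to a double bond.

C8 is neither C11 nor C6, so the group stands on neither carbon that gains or loses a bond to H6. It sits two bonds from C11, through C1, and four bonds from C6, through C3, C9 and C2. No bond inside the group changes in the drawing. Each product is again a chain of seven carbons with three double bonds, now with C11 as the methyl end and C6 as a methylene end, and with the group still on C8.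

The geometries come from B3LYP-D3(BJ)/def2-SVP for both levels; the zero of both barriers is the reactant at its lowest located minimum; the numbers compared are electronic energies in the gas phase; at 1.0 kcal/mol or less a gap counts as too close to call.

The barriers at B3LYP-D3(BJ)/def2-SVP are 21.7 kcal/mol for the 3-cyanophenyl member and 22.9 kcal/mol for the tert-butoxy member, a gap of 1.2 kcal/mol with the 3-cyanophenyl member as the lower.

For the 3-cyanophenyl member the barrier at ωB97M-V/def2-TZVP is 27.7 kcal/mol, for the tert-butoxy member it is 28.4 kcal/mol; with 0.7 kcal/mol between the two, the barriers are too close to call.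

The change from B3LYP-D3(BJ)/def2-SVP to ωB97M-V/def2-TZVP moves the 3-cyanophenyl member's barrier by +6.0 kcal/mol and the tert-butoxy member's by +5.5 kcal/mol; with its sign, as the tert-butoxy member's barrier less the 3-cyanophenyl member's, the gap reads +1.2 kcal/mol and then +0.7 kcal/mol: a move of 0.5 kcal/mol.

Among 164 counted pairs that 66 reactions of the class form, a single barrier moves by a median of 6.2 kcal/mol, the gap of a pair by a median of 0.5 kcal/mol, signs left aside; eight of ten gaps keep within 0.8 kcal/mol; where the gap is called at B3LYP-D3(BJ)/def2-SVP, in 102 pairs, the order holds at ωB97M-V/def2-TZVP in 79, turns in none and is too close to call in 23; this pair is among those counted.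

When a further pair of the class is taken up, carry the gap over from B3LYP-D3(BJ)/def2-SVP to ωB97M-V/def2-TZVP unchanged and allow 0.8 kcal/mol, which covers eight cases of ten; a barrier by itself moves by 6.2 kcal/mol in the median, at least twice as far as a gap (0.5 kcal/mol); these numbers are on the change of level alone, not on how true either level is.

Worked on this pair: a move of 0.5 kcal/mol, within the 0.8 kcal/mol that eight of ten keep; the pair's order, called at B3LYP-D3(BJ)/def2-SVP, comes too close to call at ωB97M-V/def2-TZVP.

How often such an estimate holds was counted on some computed cases of the class; for further cases it may hold less often.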